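Which bonds change in `Cl[C:1]([CH:10]=[C:8]=[O:4])=[O:7].C[Si](C)(C)[C:6]#[CH:3]>>C[Si](C)(C)[c:6]1[o:7][c:1](Cl)[cH:10][c:8](=[O:4])[cH:3]1`, and how high is the barrier of this step?

Two bonds have to be made, O7-C6 and C8-C3, and four bonds change their drawn order: C1-C10, O7-C1, C10-C8 and C6-C3. As drawn, from left to right, this step is a [4+2] cycloaddition of an alpha-oxoketene with an alkyne to a 4H-pyran-4-one.

The alpha-oxoketene is built on a chain of three carbons, C1, C10 and C8. C1 carries the chlorine and a double bond to O7. C10 carries one hydrogen. C8 is the ketene carbon, double-bonded to C10 on one side and to O4 on the other. Read from O7, the atoms O7, C1, C10 and C8 form a run of double, single and double bond, and this run is the four-atom part of the step. The alkyne is terminal: C6 and C3 are joined by a triple bond, C6 carries the trimethylsilyl group and C3 carries one hydrogen. These two carbons are the two-atom part.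

The ends of the four-atom part are O7 and C8, and the new bonds join each end to one alkyne carbon: O7-C6 forms at the silyl-bearing carbon, and C8-C3 forms at the hydrogen-bearing carbon. Along the run, O7-C1 drops to a single bond, C1-C10 rises to a double bond and C10-C8 drops to a single bond. C6-C3 drops to a double bond. Every atom of both reactants stays in the product, and C10 and C3 each keep their one hydrogen. What is new in the product is a six-membered ring closed through O7, with the silyl group on C6 on one side of the ring oxygen, the chlorine on C1 on the other side, and O4 as a carbonyl oxygen on C8, across the ring from O7.

Both barriers count from the separated molecules, at B3LYP-D3(BJ)/def2-SVP, with geometries and harmonic frequencies of that level, as ideal gases at 298.15 K and 1 atm each; in this class two molecules meet at the saddle point. From electronic to Gibbs free energy a barrier adds three changes: zero-point energy, thermal enthalpy, and entropy times minus the temperature. This reaction's barrier: 11.7 kcal/mol in electronic energy, 24.4 kcal/mol in free energy; the correction is +12.7 kcal/mol. By itself the entropy term is +12.3 kcal/mol: two molecules that moved freely are one unit at the saddle point, and that motion is now vibration. 239 reactions counted for the class: a median correction of +12.7 kcal/mol, four in five between +11.4 kcal/mol and +13.9 kcal/mol; here it lies inside that range. What to try on a further reaction of the class: add 12.7 kcal/mol, allow a margin of 1.3 kcal/mol; at least four cases in five stayed inside that. 11.7 kcal/mol plus 12.7 kcal/mol makes 24.4 kcal/mol; computed: 24.4 kcal/mol; the gap, 0.0 kcal/mol, lies inside the margin.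

How often such an estimate holds was counted on some computed cases of the class; for further cases it may hold less often.

On the same geometries the more reliable ωB97M-V/def2-TZVP gives this step an electronic barrier of 20.4 kcal/mol.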